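How far can the median of a class stand in for the barrier of a single reaction counted in it? Before a number is of use, the case itself has to be known, and that begins with the drawings.

The reactant is `O[c:3]1[nH][cH:7][cH:6][cH:4]1`, a ring of five atoms: four carbons and one nitrogen, with a hydroxyl group on C3. The product is `O[C@:3]12N[C@H:7]1[CH:6]=[CH:4]2`. What has to happen between them? C3 and C7 are both neighbours of the nitrogen, and in the reactant they are not bonded to one another. In the product they are: C3-C7 forms. Two small rings now meet along that bond, one of three atoms that holds the nitrogen and one of four atoms that holds C4 and C6. The drawn double bonds move as well. C3-C4 drops to a single bond, C7-C6 drops to a single bond, and C4-C6 rises to a double bond.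

What does this closure cost? An energy needs a convention, and here barriers are counted from the minimum at the reactant end of the path; unless something else is named they are given in electronic energy, in the gas phase, at ωB97M-V/def2-TZVP//B3LYP-D3(BJ)/def2-SVP. For this reaction the calculation finds a 96.6 kcal/mol barrier in electronic energy above the minimum at the reactant end of the path at ωB97M-V/def2-TZVP//B3LYP-D3(BJ)/def2-SVP in the gas phase. And where does the path end? The product side comes with a reaction energy of 74.5 kcal/mol in electronic energy between the minima at the two ends of the path at ωB97M-V/def2-TZVP//B3LYP-D3(BJ)/def2-SVP in the gas phase. As for the place of the saddle point on the path, the transition state is central.

Now the sceptic's question: what was there to go on beforehand? That depends on what binds the class and on how it was counted.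

The members of the class share this much: C3-C7 forms, and C3-C4 and C4-C6 and C7-C6 change their bond order, from one reactant molecule, in the RGD1 data set, computed anew at B3LYP-D3(BJ)/def2-SVP. Nothing else is shared by rule. The numbers of the class are counted over the 37 reactions of this class from the RGD1 data set that we have computed anew, each with a path of our own that joins its two ends.

Where does the middle of these barriers lie? The count yields a median barrier of the class of 84.2 kcal/mol in electronic energy above the minimum at the reactant end of the path. How wide is the upper side of the spread? There stands a 90th-percentile barrier of the class of 96.4 kcal/mol.

What does the card then say for the hydroxypyrrole, once its own barrier is taken out of the count? In the event, the class card's estimate of 83.5 kcal/mol for the barrier in electronic energy above the minimum at the reactant end of the path at ωB97M-V/def2-TZVP//B3LYP-D3(BJ)/def2-SVP in the gas phase, made without this reaction, came out 13.1 kcal/mol too low. How good is such an estimate across the set? The test by omission returns a mean absolute error of 6.6 kcal/mol for the card's own estimate of the barrier in electronic energy (the median of the other members), each member left out in turn, and for 16% of the members the left-out estimate lies within two kcal/mol of the calculated barrier.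

Does the geometry of the saddle point carry over in the same way? Only one bond forms, and its length is the quantity to ask about. Across the set there is a median C3-C7 length of 1.88 Å at the transition states of the class, between a 10th-percentile C3-C7 length of 1.85 Å and a 90th-percentile C3-C7 length of 1.94 Å. For the case at hand, the class card's estimate of 1.89 Å for C3-C7 at the transition state, made without this reaction, came out 0.04 Å too long. The optimised saddle point of this reaction has a C3-C7 distance of 1.85 Å at the transition state.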